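Five atoms make up the ring in which the bonds change at the transition state of this step: `CC(=O)/[CH:8]=[N+:1](/C)[O-:2].C[C:9]([N+](=O)[O-])=[CH2:6]>>CC(=O)[C@@H:8]1[N:1](C)[O:2][C@@:9](C)([N+](=O)[O-])[CH2:6]1`. Three of the five come from the nitrone on the left and two from the nitroalkene beside it.

In the nitrone, C8 carries an acetyl group and one hydrogen and is double-bonded to N1. N1 carries a methyl group and O2, and as drawn N1 bears a formal plus charge and O2 a formal minus charge. The chain C8, N1, O2 is therefore the three-atom part of the ring. The nitroalkene brings its carbon-carbon double bond: C9 carries a methyl group and a nitro group, and C6 is a methylene end with two hydrogens.

Each partner uses both of its ends, the nitrone through C8 and O2, the nitroalkene through C6 and C9. N1 is the middle atom of its chain and forms no new bond. The drawn product settles the pairing: the methylene end C6 is bonded to C8, and C9 is bonded to O2. C8-C6 is thus a new bond, and so is O2-C9. C8-N1 drops to a single bond, and C6-C9 drops to a single bond. N1-O2 stands as a single bond in both drawings, and the formal charges on N1 and O2 are gone in the product.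

The product is an isoxazolidine, a saturated ring of five atoms, with O2, N1, C8, C6 and C9 in that sequence around it. C8 keeps its acetyl group and its hydrogen, N1 keeps its methyl group, and C9 keeps its methyl group and its nitro group. No hydrogen changes its carbon, and the nitro group comes through untouched. C8 and C9 are stereocentres as drawn. The transition state of this step is endo, with the acetyl carbonyl group s-trans to the C8-N1 double bond.

Energies are electronic, at B3LYP-D3(BJ)/def2-SVP; the barrier is counted from the complex of the two partners; each number in a solvent rests on single points at the gas-phase geometries and is set against the gas phase; 0.5 kcal/mol or less counts as about the same. The calculation gives this saddle point a barrier of 14.1 kcal/mol in the gas phase. Acetonitrile lowers the barrier by 0.9 kcal/mol in the conductor-like model and lowers it by 1.2 kcal/mol in SMD. Toluene lowers the barrier by 0.4 kcal/mol in the conductor-like model and lowers it by 0.4 kcal/mol in SMD: both count as about the same as in the gas phase. Acetonitrile and toluene leave the barrier about where the other does, 0.5 kcal/mol apart, both in the conductor-like model. Charges are IAO charges. The labelled atoms are C8, N1 and O2 of the nitrone and C6 and C9 of the nitroalkene, and the bonds that change at them are C8-C6, O2-C9, C8-N1, C6-C9 and N1-O2, the last in its computed bond order, though it is drawn single on both sides. The labelled atoms bear 0.19 e less charge, whatever its sign, at the transition state than at the reactant end of the path. Of every 100 steps computed alike whose labelled atoms bear over 0.10 e less charge, signs aside, at the transition state, acetonitrile in the conductor-like model lowers the barrier in 31, leaves it about the same in 36 and raises it in 33: this step is one of the 31 with the lower barrier; in SMD acetonitrile lowers this step's barrier.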